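Which atoms of this azine and this alkene react, which bonds change, and how high is the barrier?

Take the reaction as drawn: `C[c:11]1[n:10][cH:2][cH:8][n:4][n:3]1.CC[C:9](C)=[CH2:7]>>CC[C@@:9]1(C)[C@H:8]2[CH:2]=[N:10][C@:11](C)([N:3]=[N:4]2)[CH2:7]1`. As drawn, from left to right, this step is a Diels-Alder reaction of an azine with an alkene.

Look at what sits on the reacting atoms. The azine, `C[c:11]1[n:10][cH:2][cH:8][n:4][n:3]1`, is a six-membered ring of three nitrogens and three carbons, and its reacting atoms are C11 and C8. C11 carries a methyl group and stands between N3 and N10. C8 carries a hydrogen and stands between N4 and C2, and C2 carries a hydrogen of its own. N3 and N4 are bonded to each other, while N10 is joined to C11 and C2.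

The alkene, `[CH2:7]=[C:9](C)CC`, has its double bond between C7 and C9. C7 is a methylene end with two hydrogens. C9 carries a methyl group and an ethyl group, and no hydrogen.

Two bonds form: C11-C7 and C8-C9. The methyl-bearing ring carbon takes the methylene end, and the ring carbon with the hydrogen takes the alkene carbon with the two alkyl groups. C7-C9 drops to a single bond. At C11, C11-N3 drops to a single bond and C11-N10 drops to a single bond. At C8, N4-C8 drops to a single bond and C2-C8 drops to a single bond. Across the ring, N3-N4 rises to a double bond and N10-C2 rises to a double bond.

In the product, `CC[C@:9]1(C)[CH2:7][C@:11]2(C)[N:10]=[CH:2][C@H:8]1[N:4]=[N:3]2`, C8 and C11 are bridgeheads of a bicyclic skeleton, linked by three bridges of two atoms each: N3 and N4, N10 and C2, C7 and C9. C11 now bears its methyl group and C7, C8 bears its hydrogen and C9, and C9 bears its methyl and ethyl groups and C8.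

Both barriers are electronic energies in the gas phase, counted from the separated molecules, on geometries from B3LYP-D3(BJ)/def2-SVP. 28.8 kcal/mol at B3LYP/def2-SVP, 17.3 kcal/mol at B3LYP-D3(BJ)/def2-SVP: this step's barrier moves by -11.5 kcal/mol between the two. Of its class 221 steps are computed alike: for them that move has a median of -10.9 kcal/mol, and eight of ten lie between -12.2 kcal/mol and -9.5 kcal/mol: this step lies inside that span. What to allow for on a next step of this class computed alike: 1.4 kcal/mol around the barrier at B3LYP/def2-SVP with the class's median added, as in eight of ten or more of these steps. On this step itself 28.8 kcal/mol with the median added gives 17.9 kcal/mol, 0.6 kcal/mol from the 17.3 kcal/mol at B3LYP-D3(BJ)/def2-SVP: within that allowance.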